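Let us start with what is drawn. On one side we have the nitrile oxide `N#Cc1cccc([C:4]#[N+:7][O-:1])c1`: C4 carries the aryl ring, which bears a cyano group at its meta position, and the chain runs from C4 through N7 to O1. On the other side stands the alkyne `COC(=O)[C:2]#[C:3]C(F)(F)F`, with the methyl ester group on C2 and the trifluoromethyl group on C3. C4-C2 forms and O1-C3 forms, and the reacting atoms make a ring of five atoms at the transition state. What comes out is the isoxazole `COC(=O)c1c(-c2cccc(C#N)c2)noc1C(F)(F)F`.

How high is the climb? The forecaster reasoned that the ester group and the trifluoromethyl group both pull electron density out of the triple bond. It reasoned that this should bring the empty orbital of the alkyne close to the filled orbital of the dipole. The cyano group was expected to temper the dipole only slightly. The forecaster judged that distorting two linear partners would cost little, so it expected a barrier beneath that of an unactivated alkyne. For the reaction energy, the forecaster argued that two pi bonds would be traded for two sigma bonds, and that the ring made would conjugate with the aryl and ester groups, so a strongly negative value was expected.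

Before we write any energy on the board, the convention: unless something else is named, an energy here is an electronic energy at ωB97M-V/def2-TZVP on geometries from B3LYP-D3(BJ)/def2-SVP in the gas phase, and a barrier is counted from the separated molecules. For this saddle point the calculation gives a barrier of 7.4 kcal/mol in electronic energy above the separated molecules at ωB97M-V/def2-TZVP//B3LYP-D3(BJ)/def2-SVP in the gas phase. On the height of the climb, the blind forecast of 12.0 kcal/mol for the barrier in electronic energy above the separated molecules at ωB97M-V/def2-TZVP//B3LYP-D3(BJ)/def2-SVP in the gas phase came out 4.6 kcal/mol too high. Across the whole step we find a reaction energy in electronic energy between the separate, relaxed molecules of the two sides at ωB97M-V/def2-TZVP//B3LYP-D3(BJ)/def2-SVP in the gas phase that comes to -88.8 kcal/mol. The blind forecast of -70.0 kcal/mol for the reaction energy in electronic energy between the separate, relaxed molecules of the two sides at ωB97M-V/def2-TZVP//B3LYP-D3(BJ)/def2-SVP in the gas phase came out 18.8 kcal/mol too high.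

Now we move the starting point of the count. The two partners form a complex on their way in, and from there we get a barrier of 14.2 kcal/mol in electronic energy above the complex of the two partners at ωB97M-V/def2-TZVP//B3LYP-D3(BJ)/def2-SVP in the gas phase. At the level of the geometries themselves, counted from the complex of the two partners the barrier in electronic energy at B3LYP-D3(BJ)/def2-SVP in the gas phase is 9.1 kcal/mol higher than counted from the separated molecules. Keep basis-set superposition in mind: with a double-zeta basis, partners that sit close use each other's basis functions, so the complex and the saddle point both come out a few kcal/mol too low relative to the separated molecules.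

Next we keep the geometries and change the level. Side by side, the barrier in electronic energy above the separated molecules in the gas phase, always with the saddle point and the minima on both sides as optimised at B3LYP-D3(BJ)/def2-SVP, comes to 4.3 kcal/mol at B3LYP-D3(BJ)/def2-SVP, 4.6 kcal/mol at PBE0-D3(BJ)/def2-SVP, 7.6 kcal/mol at ωB97X-D/def2-SVP, 11.1 kcal/mol at ωB97X-D/def2-TZVP and 7.4 kcal/mol at ωB97M-V/def2-TZVP. Taking the shifts one at a time, set against B3LYP-D3(BJ)/def2-SVP, PBE0-D3(BJ)/def2-SVP//B3LYP-D3(BJ)/def2-SVP moves the barrier, counted from the separated molecules, by 0.2 kcal/mol, which counts as about the same, both in electronic energy in the gas phase. With another functional in the same basis, set against B3LYP-D3(BJ)/def2-SVP, ωB97X-D/def2-SVP//B3LYP-D3(BJ)/def2-SVP raises the barrier, counted from the separated molecules, by 3.3 kcal/mol, both in electronic energy in the gas phase. And in the triple-zeta basis, set against B3LYP-D3(BJ)/def2-SVP, ωB97X-D/def2-TZVP//B3LYP-D3(BJ)/def2-SVP raises the barrier, counted from the separated molecules, by 6.8 kcal/mol, both in electronic energy in the gas phase.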